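Student: How do I think through this step, `[C@@H]12[C@@](C(O)=O)([C@@H]1C[C@H]([C:4]2N)OCc1cccs1)F.O(C(=O)[CH:7]=[CH2:2])C>>[CH:7](C(=O)OC)[CH2:2][C@:4]1([C@H](OCc2sccc2)C[C@@H]2[C@H]1[C@@]2(F)C(=O)O)N`?

Tutor: Begin with the bonds. C4-C2 forms. C2-C7, the double bond of the methyl acrylate, turns into a single bond. No bond is drawn as breaking.

The change drawn is an attack of a carbon radical on an alkene bearing an acceptor group.

Now look at what sits around the reacting atoms. C4 is drawn with three bonds: to the amino nitrogen and to two ring neighbours, one of which carries the thienylmethoxy group. The substrate holds a five-membered ring fused to a three-membered ring, and the three-membered ring bears fluorine and the carboxylic acid group. C2 is the methylene end of the alkene, and C7 carries the ester group. In the product, C7 is the carbon drawn with an open valence.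

That leaves three questions. How close are C4 and C2 at the saddle point? What has become of C2-C7 there? How large is the barrier, and where does the step finish?

The optimised transition state has C4-C2 at 2.28 Å at the saddle, with C2-C7 at 1.36 Å at the saddle. On either side of that picture stand C2-C7 at 1.33 Å at the reactant end of the path and C2-C7 at 1.48 Å at the path's end. The other bond shows a C4-C2 distance of 1.56 Å at the product end of the path.

Now for the energies: gas-phase free energy (Grimme's treatment of low modes, 298 K, 1 atm) is meant, measured from the two partners' complex. Energies and structures were computed with a neural network potential, OrbMol v2. The climb comes out as a 9.4 kcal/mol barrier. As for the balance of the step, the calculation returns a reaction energy that comes to -10.5 kcal/mol from the first minimum to the last. One arrangement and conformer of the partners was followed, and a lower one may exist. The potential aims to copy ωB97M-V with def2-TZVPD.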